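`Br[c:6]1o[cH:7][cH:4][cH:1]1.N/C(=[O+]\[B-](F)(F)F)[CH:3]=[CH2:5]`

Six atoms carry every change of this step, and at the saddle point they stand as a ring of six reacting atoms: C6, C1, C4 and C7 from the bromofuran `Brc1ccco1`, C3 and C5 from the acrylamide `C=C/C(N)=[O+]/[B-](F)(F)F`, whose carbonyl oxygen is bound to a boron trifluoride unit. With labels the step is `Br[c:6]1o[cH:7][cH:4][cH:1]1.N/C(=[O+]\[B-](F)(F)F)[CH:3]=[CH2:5]>>N/C(=[O+]\[B-](F)(F)F)[C@@H:3]1[C@@:6]2(Br)O[C@H:7]([CH:4]=[CH:1]2)[CH2:5]1`.

What has to happen to the bonds? C6 bears the bromine and C7 is the other carbon next to the ring oxygen. C6-C3 forms and C7-C5 forms. C6-C1 drops to a single bond, and C4-C7 drops to a single bond as well. C1-C4 rises to a double bond, while C3-C5 drops to a single bond. The product `N/C(=[O+]\[B-](F)(F)F)[C@H:3]1[CH2:5][C@H:7]2[CH:4]=[CH:1][C@:6]1(Br)O2` keeps the oxygen as a bridge between C6 and C7. The transition state is endo, with the acrylamide s-cis and the boron anti.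

Before any height is quoted, a sceptic asks what kind of number it is, at which level, and counted from where. On that point, what follows is electronic energy at B3LYP-D3(BJ)/def2-SVP in the gas phase wherever nothing else is named, with each barrier counted from the separated molecules. The saddle point and the minima on both sides were optimised at that level; every other level is a single point on those geometries.

How much of a quoted barrier belongs to the level that produced it? What does a change of level do to this one saddle point? Take the other functional with its own basis set to begin with: set against B3LYP-D3(BJ)/def2-SVP, M06-2X/6-31G(d)//B3LYP-D3(BJ)/def2-SVP raises the barrier, counted from the separated molecules, by 1.8 kcal/mol, both in electronic energy in the gas phase. Then the question is put again for the next basis set: set against B3LYP-D3(BJ)/def2-SVP, M06-2X/def2-TZVP//B3LYP-D3(BJ)/def2-SVP raises the barrier, counted from the separated molecules, by 5.6 kcal/mol, both in electronic energy in the gas phase.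

With the shifts known, how high is the barrier itself at each level? At the geometry's own level the calculation finds a barrier in electronic energy above the separated molecules at B3LYP-D3(BJ)/def2-SVP in the gas phase that comes to 4.0 kcal/mol. The single point that comes next yields a barrier in electronic energy above the separated molecules at M06-2X/6-31G(d)//B3LYP-D3(BJ)/def2-SVP in the gas phase that comes to 5.8 kcal/mol. The remaining single point has a barrier in electronic energy above the separated molecules at M06-2X/def2-TZVP//B3LYP-D3(BJ)/def2-SVP in the gas phase that comes to 9.6 kcal/mol.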